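Every bond stays in place across this step, and the five-membered ring, the quaternary carbon with its sulfonyl and aryl groups, and the methyl carbamate on the ring nitrogen appear alike on both sides. The molecule is `[C:1](=[O:5])([O:7][CH3:4])[N:2]1[CH2:6][C@](c2ccc(C(C(F)(F)F)(O)C(F)(F)F)cc2)(C[CH2:3]1)S(=O)(=O)c1ccc(cc1)F`. The moving part is C1-N2, which joins the ring nitrogen to the carbonyl carbon, with O5 as the carbonyl oxygen and O7 carrying the methyl group. No bond forms or breaks: this is a turn around the bond from carbon to nitrogen in a carbamate. At the start C3 stands on the side of O5, and at the end C6 does. The origin of both energies and geometries is a neural network potential named OrbMol v2.

The forecaster began at C1-N2, where the ring nitrogen gave electron density to the carbonyl, and reasoned that O7 competed for the same carbonyl, leaving the barrier somewhat below an amide's. The five-membered ring held C3 and C6 pinned back, which left little strain to relieve on twisting and kept the estimate toward the upper part of the carbamate range. The gas phase offered no surrounding medium to stabilise the polar planar form, which took a little off, and the sulfonyl and aryl groups on the ring carbon beta to the nitrogen pulled electron density inductively, which took off a little more. At the transition state the forecaster pictured the nitrogen pyramidalised and its lone pair lying roughly perpendicular to the carbonyl system, with C1-N2 stretched toward a single bond. For the two rotamers the reasoning turned on which ring methylene faced O5: C3 lay remote from the substituents, while C6 lay beside the quaternary centre, and its hydrogens, made more acidic by the neighbouring sulfonyl group, were thought to favour the carbonyl oxygen through a weak attraction and a better dipole arrangement. The end was therefore judged almost equal in energy to the start and marginally below it.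

The zero is the first minimum, in gas-phase electronic energy. The step requires a climb of 16.3 kcal/mol to the saddle point. The path was traced from a single initial conformer. The profile also holds a return barrier of 18.1 kcal/mol. The second minimum sits 1.8 kcal/mol below the first. The energies can now be set against the forecast. For the barrier the forecast came to 15.0 kcal/mol, 1.3 kcal/mol too low. For the end minus the start the guess was -0.2 kcal/mol, 1.6 kcal/mol too high. The potential imitates ωB97M-V with def2-TZVPD.

Two torsions track the turn, one for each ring carbon on N2. The torsion angle O5-C1-N2-C3 is about -15° at the start, 56° at the transition state and about 160° at the end. The dihedral angle O5-C1-N2-C6 passes from about -165° at the start to -61° in the transition state and to about 15° at the end. At the saddle point both groups on N2 lean toward O5, one on each face of the carbonyl plane. The moving bond comes next. C1-N2 stands at 1.42 Å at the saddle, against 1.36 Å at the start and 1.36 Å at the end. For the axis at the saddle point the guess stood at 1.44 Å, 0.02 Å too long. The total of the bond angles around N2 is 355° at the start, about 330° in the transition structure and 351° at the end. The remaining bonds at C1 complete the picture. C1-O5 is 1.20 Å at the saddle point, against 1.21 Å at the start and 1.21 Å at the end. C1-O7 goes from 1.35 Å through 1.33 Å at the transition state to 1.34 Å. The twist about O7-C1 (zero when flat) moves from about 0° through about 0° at the saddle point to about 5°. Only one of the two ways over the top was computed.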